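Question: for the step `[H]/[N:8]=[CH:6]/C.[CH3:7][CH:2]=[CH2:3]>>C[CH:6]([NH2:8])[CH2:3][CH:2]=[CH2:7]`, how high is the barrier, how long are the two forming bonds at the transition state, and where on the path does the transition state lie?

On seeing the structures, the forecaster thought of a thermal ene reaction passing through one cyclic transition state. The drawn structures give the bookkeeping. C6-C3 forms and N8-H7 forms, while C7-H7 breaks. C3-C2 drops to a single bond, C2-C7 rises to a double bond, and C6-N8 drops to a single bond. The reacting atoms close a ring of six atoms. To name the molecules, partner A is `[CH2:3]=[CH:2][CH3:7]`, which bears H7, C2, C3 and C7, and partner B is `[H]/[N:8]=[CH:6]/C`, which bears C6 and N8.

The forecaster judged the two molecules to be poorly suited to each other. It reasoned that the alkene carries nothing to help it along, and it thought that the imine would be a weak taker of the allyl unit because no withdrawing group sits on its nitrogen or its carbon. The forecaster expected a barrier typical of plain partners of this kind. On geometry, the forecaster reasoned that the new carbon-carbon bond should still be long at the saddle point, since the attack on the imine carbon would be only partly developed there. The forecaster thought that the nitrogen would accept the hydrogen readily, so it expected the hydrogen to sit roughly midway between its old and new neighbours. From these two views the forecaster concluded that the transition state should be central.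

Now the calculation, beginning with the geometry. The saddle point shows lengths of 2.37 Å for C6-C3 and 1.25 Å for N8-H7 and 1.46 Å for C7-H7 at the transition state. For reference, the path starts with a C7-H7 distance of 1.10 Å at the reactant end of the path, and it finishes with a C6-C3 distance of 1.55 Å at the product end of the path and an N8-H7 distance of 1.02 Å. A word on terms: by bond order is meant the Wiberg bond order in the IAO basis, by charge the IAO charge, at B3LYP-D3(BJ)/def2-SVP. Measured this way, C6-C3 stands at 32% of its change in bond order at the transition state, while N8-H7 stands at 55% of its change in bond order and C7-H7 stands at 59% of its change in bond order. For the whole set, on average the three forming and breaking bonds stand at 49% of their change in bond order. The calculation also finds that along the path the bonds change in one stage.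

The energies need a convention: barriers are counted from the complex of the two partners; unless something else is named they are given in electronic energy, in the gas phase, at M06-2X/def2-TZVP//B3LYP-D3(BJ)/def2-SVP. The calculation gives a barrier of 35.7 kcal/mol in electronic energy above the complex of the two partners at M06-2X/def2-TZVP//B3LYP-D3(BJ)/def2-SVP in the gas phase. For the step from end to end it gives a reaction energy of -16.0 kcal/mol in electronic energy between the minima at the two ends of the path at M06-2X/def2-TZVP//B3LYP-D3(BJ)/def2-SVP in the gas phase. A split of the climb into parts is available as well: the 39.1 kcal/mol of electronic energy to distort partner A, the 7.2 kcal/mol of electronic energy to distort partner B and the electronic interaction energy of -20.3 kcal/mol between them add up to the barrier of 26.0 kcal/mol in electronic energy above the separated molecules at B3LYP-D3(BJ)/def2-SVP in the gas phase.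

The verdicts come guess by guess. On the height of the climb, the blind forecast of 33.0 kcal/mol for the barrier in electronic energy above the complex of the two partners at M06-2X/def2-TZVP//B3LYP-D3(BJ)/def2-SVP in the gas phase came out 2.7 kcal/mol too low. On the carbon-carbon distance, the blind forecast of 2.18 Å for C6-C3 at the transition state came out 0.19 Å too short. On the distance from nitrogen to the moving hydrogen, the forecast of 1.40 Å for N8-H7 came out 0.15 Å too long, which counts as a hit. On the place of the saddle point along the path, the blind forecast that the transition state would be central holds: this is a central transition state.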